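Two bonds have to be made in `O=C1CC/[N+:3](=[CH:4]/C2CC2)[N-:7]1.N#CC[N:2]=[CH2:8]>>N#CC[N:2]1[N:7]2C(=O)CC[N:3]2[C@H:4](C2CC2)[CH2:8]1`: C4-C8 and N7-N2. No bond is drawn as breaking; C4-N3 drops to a single bond, and C8-N2 drops to a single bond. On the left, a five-membered ring with a carbonyl group holds N3, with its formal positive charge, next to N7, with its formal negative charge, and C4 bears the cyclopropyl group. The imine brings a methylene end, C8, and N2, which bears the cyanomethyl group. In the drawn product, N2, N7, N3, C4 and C8 make up a new five-membered ring that shares N3 and N7 with the old one, and neither nitrogen carries a formal charge. The step drawn here, read from left to right, is a 1,3-dipolar cycloaddition of an azomethine imine to an imine. This way round is one of two ways in which these two partners could add; calculation alone does not settle which way such partners take in an experiment.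

The structures behind every number in this discussion come from B3LYP-D3(BJ)/def2-SVP: the exo saddle point and the minima on both sides were optimised there, and each other level is a single point on those structures. Two questions stand open. How high is the barrier to making C4-C8 and N7-N2, and how far does that number differ from level to level? Unless the sentence names something else, read every energy as electronic energy at B3LYP-D3(BJ)/def2-SVP in the gas phase and every barrier as measured from the separated molecules.

The shifts come ahead of the barriers, starting with the level that shares its basis set with the geometry's own. Here, going from B3LYP-D3(BJ)/def2-SVP to PBE0-D3(BJ)/def2-SVP//B3LYP-D3(BJ)/def2-SVP, in electronic energy in the gas phase, lowers the barrier, counted from the separated molecules, by 2.3 kcal/mol. A change of basis set as well as of functional comes next, and going from B3LYP-D3(BJ)/def2-SVP to M06-2X/6-311+G(d,p)//B3LYP-D3(BJ)/def2-SVP, in electronic energy in the gas phase, raises the barrier, counted from the separated molecules, by 4.1 kcal/mol. For the remaining level, going from B3LYP-D3(BJ)/def2-SVP to ωB97X-D/def2-TZVP//B3LYP-D3(BJ)/def2-SVP, in electronic energy in the gas phase, raises the barrier, counted from the separated molecules, by 6.4 kcal/mol.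

What, then, are the barriers themselves? The calculation gives the optimised saddle point a 9.2 kcal/mol barrier in electronic energy above the separated molecules at B3LYP-D3(BJ)/def2-SVP in the gas phase. The first single point assigns it a 6.9 kcal/mol barrier in electronic energy above the separated molecules at PBE0-D3(BJ)/def2-SVP//B3LYP-D3(BJ)/def2-SVP in the gas phase. Next comes a 13.3 kcal/mol barrier in electronic energy above the separated molecules at M06-2X/6-311+G(d,p)//B3LYP-D3(BJ)/def2-SVP in the gas phase. The remaining single point yields a 15.6 kcal/mol barrier in electronic energy above the separated molecules at ωB97X-D/def2-TZVP//B3LYP-D3(BJ)/def2-SVP in the gas phase.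

What lies between the two ends of the drawn step, once the new ring is closed? The optimised minima carry a -13.4 kcal/mol reaction energy in electronic energy between the separate, relaxed molecules of the two sides at B3LYP-D3(BJ)/def2-SVP in the gas phase. Taking the levels in the order used for the barriers, the first entry is a -22.3 kcal/mol reaction energy in electronic energy between the separate, relaxed molecules of the two sides at PBE0-D3(BJ)/def2-SVP//B3LYP-D3(BJ)/def2-SVP in the gas phase. Next comes a -13.7 kcal/mol reaction energy in electronic energy between the separate, relaxed molecules of the two sides at M06-2X/6-311+G(d,p)//B3LYP-D3(BJ)/def2-SVP in the gas phase. The remaining single point yields a -13.4 kcal/mol reaction energy in electronic energy between the separate, relaxed molecules of the two sides at ωB97X-D/def2-TZVP//B3LYP-D3(BJ)/def2-SVP in the gas phase.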